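`CC(C)/[CH:2]=[S+:1]/[O-:4].CC/[CH:7]=[CH:8]\C>>CC[C@H:7]1[O:4][S:1][C@@H:2](C(C)C)[C@H:8]1C`

`CC(C)/[CH:2]=[S+:1]/[O-:4].C/[CH:8]=[CH:7]\C(F)(F)F>>CC(C)[C@H:2]1[S:1][O:4][C@@H:7](C(F)(F)F)[C@H:8]1C`

The two reactions drawn here belong to one class: read from left to right, each is a 1,3-dipolar cycloaddition of a sulfine (a thiocarbonyl oxide) to an alkene.

Both reactions start from the same sulfine, `CC(C)/[CH:2]=[S+:1]/[O-:4]`. Its carbon, C2, carries one hydrogen and an isopropyl group and is double-bonded to S1, and S1 carries O4; as drawn, S1 has the plus charge and O4 the minus charge. The alkene partner also keeps much of its make-up across the pair: a cis double bond between C7 and C8, with C8 carrying a methyl group and one hydrogen.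

In both the ethyl member and the trifluoromethyl member, the same two bonds form: C2-C8 and O4-C7. C2-S1 drops to a single bond, and C8-C7 drops to a single bond. No bond breaks as drawn, and no atom leaves.

The one change is the group on C7: an ethyl group in the ethyl member and a trifluoromethyl group in the trifluoromethyl member. This group sits directly on a reacting atom. C7 is the alkene carbon that takes the new bond to O4.

Each product is a neutral five-membered ring of S1, O4, C7, C8 and C2. The isopropyl group stays on C2, the methyl group on C8, and the varied group on C7.

At 1.0 kcal/mol or less a gap counts as too close to call; for either member a barrier is the height above the separated molecules; all barriers here come from one level, B3LYP-D3(BJ)/def2-SVP, in the gas phase; each structure is optimised at B3LYP-D3(BJ)/def2-SVP, and the harmonic frequencies are computed on it at the same level; to get the zero-point-corrected energy, the harmonic vibrations' zero-point energy is added to the electronic energy.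

In electronic energy the barrier is 7.4 kcal/mol for the ethyl member and 8.9 kcal/mol for the trifluoromethyl member: the two lie 1.5 kcal/mol apart, and the ethyl member has the lower barrier.

In the zero-point-corrected energy one finds a barrier of 9.0 kcal/mol for the ethyl member and of 10.6 kcal/mol for the trifluoromethyl member; the gap is 1.6 kcal/mol, and the lower barrier is the ethyl member's.

From electronic energy to the zero-point-corrected energy the ethyl member's barrier moves by +1.6 kcal/mol and the trifluoromethyl member's by +1.7 kcal/mol; the gap, the trifluoromethyl member's barrier less the ethyl member's, goes from +1.5 kcal/mol to +1.6 kcal/mol: a move of 0.1 kcal/mol.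

Across 436 counted pairs of 356 reactions in this class, 1.5 kcal/mol is the median size of a barrier's move and 0.1 kcal/mol that of a gap's; eight of ten gaps move by 0.3 kcal/mol or less; the order that is called in electronic energy, in 297 pairs, stands in the zero-point-corrected energy in 288, is turned round in none and is too close to call in 9; the count takes in this pair too.

Where a further pair of the class comes in, carry the gap over from electronic energy to the zero-point-corrected energy unchanged and allow 0.3 kcal/mol, which covers eight cases of ten; the barriers themselves move at least twice as far: 1.5 kcal/mol in the median against 0.1 kcal/mol; these numbers leave aside how near the harmonic treatment comes to the truth.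

With 0.1 kcal/mol, the move of this pair's gap lies within the allowance of 0.3 kcal/mol; the order of the two holds, with the ethyl member the lower in electronic energy as in the zero-point-corrected energy.

How often such an estimate holds was counted on some computed cases of the class; for further cases it may hold less often.

The def2-SVP basis is too small for the bonds of oxidised sulfur. Outside that comparison, on the same geometries, the more reliable ωB97M-V/def2-TZVP gives electronic barriers of 18.6 kcal/mol for the ethyl member and 21.3 kcal/mol for the trifluoromethyl member.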